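`FC(F)(F)[C:6]#[N+:3][O-:1].COC(=O)[C:9]1=[CH:8]C(=O)C=CC1=O`

The ring of atoms where the bonds change has five members at the saddle point: C6, N3 and O1 from `[O-:1][N+:3]#[C:6]C(F)(F)F`, C9 and C8 from `COC(=O)[C:9]1=[CH:8]C(=O)C=CC1=O`. C6 carries the trifluoromethyl group, C9 carries the ester group, and C8 carries one hydrogen. The new bonds are C6-C8 and O1-C9. C8-C9 drops to a single bond, and C6-N3, drawn triple on the left, is drawn double in the product `COC(=O)[C@]12ON=C(C(F)(F)F)[C@H]1C(=O)C=CC2=O`.

The step drawn here, read from left to right, is a 1,3-dipolar cycloaddition of a nitrile oxide to an alkene.

Two questions are open for anyone planning around this step. How high is the climb from the two separate molecules, and how far does that number differ from level to level? What does the whole step give out?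

The saddle point and the minima on both sides were optimised at B3LYP-D3(BJ)/def2-SVP in gas phase, and every other level here is a single point on those geometries. Unless something else is named, an energy here is an electronic energy at B3LYP-D3(BJ)/def2-SVP in the gas phase, and a barrier is counted from the separated molecules. For the climb, the calculation gives a 2.7 kcal/mol barrier in electronic energy above the separated molecules at B3LYP-D3(BJ)/def2-SVP in the gas phase. The whole step comes with a reaction energy in electronic energy between the separate, relaxed molecules of the two sides at B3LYP-D3(BJ)/def2-SVP in the gas phase that comes to -39.2 kcal/mol.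

Keep the basis set and change the functional, and the climb appears as a 2.6 kcal/mol barrier in electronic energy above the separated molecules at PBE0-D3(BJ)/def2-SVP//B3LYP-D3(BJ)/def2-SVP in the gas phase. Set against B3LYP-D3(BJ)/def2-SVP, PBE0-D3(BJ)/def2-SVP//B3LYP-D3(BJ)/def2-SVP moves the barrier, counted from the separated molecules, by 0.1 kcal/mol, which counts as about the same, both in electronic energy in the gas phase. For the whole step, the result is a reaction energy in electronic energy between the separate, relaxed molecules of the two sides at PBE0-D3(BJ)/def2-SVP//B3LYP-D3(BJ)/def2-SVP in the gas phase that comes to -45.8 kcal/mol.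

Now a second basis set. The whole step here has a reaction energy in electronic energy between the separate, relaxed molecules of the two sides at B3LYP-D3(BJ)/6-31G(d)//B3LYP-D3(BJ)/def2-SVP in the gas phase that comes to -42.2 kcal/mol. The saddle point carries a 1.7 kcal/mol barrier in electronic energy above the separated molecules at B3LYP-D3(BJ)/6-31G(d)//B3LYP-D3(BJ)/def2-SVP in the gas phase, alongside a 9.4 kcal/mol barrier in electronic energy above the complex of the two partners at B3LYP-D3(BJ)/6-31G(d)//B3LYP-D3(BJ)/def2-SVP in the gas phase. Keep basis-set superposition in mind: with a double-zeta basis, partners that sit close use each other's basis functions, so the complex and the saddle point both come out a few kcal/mol too low relative to the separated molecules.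

Next comes plain B3LYP/6-31G(d). That single point gives a 10.6 kcal/mol barrier in electronic energy above the separated molecules at B3LYP/6-31G(d)//B3LYP-D3(BJ)/def2-SVP in the gas phase. Set against B3LYP-D3(BJ)/def2-SVP, B3LYP/6-31G(d)//B3LYP-D3(BJ)/def2-SVP raises the barrier, counted from the separated molecules, by 7.9 kcal/mol, both in electronic energy in the gas phase. The step as a whole shows a reaction energy in electronic energy between the separate, relaxed molecules of the two sides at B3LYP/6-31G(d)//B3LYP-D3(BJ)/def2-SVP in the gas phase that comes to -34.0 kcal/mol.

Two levels remain, and they share a third basis set. The first of them brings an 8.4 kcal/mol barrier in electronic energy above the separated molecules at M06-2X/6-311+G(d,p)//B3LYP-D3(BJ)/def2-SVP in the gas phase. Set against B3LYP-D3(BJ)/def2-SVP, M06-2X/6-311+G(d,p)//B3LYP-D3(BJ)/def2-SVP raises the barrier, counted from the separated molecules, by 5.7 kcal/mol, both in electronic energy in the gas phase. Its figure for the whole step is a reaction energy in electronic energy between the separate, relaxed molecules of the two sides at M06-2X/6-311+G(d,p)//B3LYP-D3(BJ)/def2-SVP in the gas phase that comes to -46.9 kcal/mol.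

The last single point brings a 9.2 kcal/mol barrier in electronic energy above the separated molecules at ωB97X-D/6-311+G(d,p)//B3LYP-D3(BJ)/def2-SVP in the gas phase. Set against B3LYP-D3(BJ)/def2-SVP, ωB97X-D/6-311+G(d,p)//B3LYP-D3(BJ)/def2-SVP raises the barrier, counted from the separated molecules, by 6.4 kcal/mol, both in electronic energy in the gas phase. The whole step then stands at a reaction energy in electronic energy between the separate, relaxed molecules of the two sides at ωB97X-D/6-311+G(d,p)//B3LYP-D3(BJ)/def2-SVP in the gas phase that comes to -43.9 kcal/mol.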